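In `[CH:5]#[N+:1][O-:4].C1CC[C:8](=[S:2])CC1>>C1CC[C:8]2(CC1)[O:4][N:1]=[CH:5][S:2]2` the bonds to make are C5-S2 and O4-C8.

The step drawn here, read from left to right, is a 1,3-dipolar cycloaddition of a nitrile oxide to a thiocarbonyl group.

Nothing breaks outright: S2-C8 drops to a single bond, and C5-N1 is drawn triple on the left and double on the right. Left side, molecule one: `[CH:5]#[N+:1][O-:4]`, the nitrile oxide. C5 carries one hydrogen and its triple bond to N1, N1 has the formal positive charge, and O4, bound to N1, has the formal negative one. Left side, molecule two: `[S:2]=[C:8]1CCCCC1`, cyclohexanethione, a six-membered carbon ring in which C8 is double-bonded to S2 and joined to two ring methylene groups. Right side: one molecule, `[CH:5]1=[N:1][O:4][C:8]2(CCCCC2)[S:2]1`, with no formal charges. C5-S2 ties the carbon end of the nitrile oxide to sulfur, and O4-C8 ties its oxygen end to the thione carbon. The new five-membered ring runs C8, O4, N1, C5, S2 and back to C8. C8 belongs to both rings of the product, and its four bonds go to O4, S2 and the two methylene carbons.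

All energies are electronic energies in the gas phase; each reaction energy is taken between the separate, relaxed molecules of the two sides; one set of geometries, optimised at B3LYP-D3(BJ)/def2-SVP, serves both levels. For this step the calculation gives a reaction energy of -35.8 kcal/mol at B3LYP/def2-SVP and of -42.1 kcal/mol at B3LYP-D3(BJ)/def2-SVP: a shift of -6.3 kcal/mol. Within the class, over 71 counted steps, the same change of level shifts the reaction energy by -6.8 kcal/mol in the median, by -7.9 kcal/mol to -5.3 kcal/mol in eight of ten; among those counted, this step lies inside that span. As to a further step of the class, take 6.8 kcal/mol off its reaction energy at B3LYP/def2-SVP to estimate the one at B3LYP-D3(BJ)/def2-SVP, allowing 1.5 kcal/mol, as far as that span reaches from the median; what the margin covers is the shift's spread among the counted steps, not the error of either level. For this step the rule yields -35.8 kcal/mol less 6.8 kcal/mol, that is -42.6 kcal/mol, where B3LYP-D3(BJ)/def2-SVP gives -42.1 kcal/mol; the difference, 0.5 kcal/mol, is inside the margin.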